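The question: what happens to the barrier and to the transition state of the ring-forming addition of an aldehyde to a chlorinated diene when one group on the aldehyde is exchanged?

The single change is the group on the methylene carbon of the aldehyde: a dimethylcarbamoyl group in `CN(C)C(=O)CC=O`, a fluorine atom in `O=CCF`. The diene `C=CC(=C)Cl` stays as it is. The dimethylcarbamoyl member runs as `Cl[C:7]([CH:1]=[CH2:4])=[CH2:6].CN(C)C(=O)C[CH:5]=[O:3]>>CN(C)C(=O)C[C@@H:5]1[CH2:4][CH:1]=[C:7](Cl)[CH2:6][O:3]1`, and the fluoro member runs as `Cl[C:7]([CH:1]=[CH2:4])=[CH2:6].FC[CH:5]=[O:3]>>FC[C@H:5]1[CH2:4][CH:1]=[C:7](Cl)[CH2:6][O:3]1`.

Both members carry the same labels. In the diene, C1 and C4 are joined by a double bond, C7 and C6 by another, and C7 carries the chlorine. In the aldehyde, C5 and O3 are joined by a double bond. Two bonds form, C4-C5 and C6-O3, and they close a ring of six atoms in the product: C5, C4, C1, C7, C6 and O3. C5-O3 drops to a single bond, as do C4-C1 and C7-C6, and C1-C7 rises to a double bond.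

Where does the change sit? The exchanged group stands on the carbon next to C5, and that carbon itself gains and loses no bond. The change therefore sits one atom away from a reacting atom. Two things are open. Does the barrier move when the group is exchanged? And does the transition state respond, at the bond on C5 or at the bond on O3?

Throughout, energies are given in electronic energy at ωB97M-V/def2-TZVP//B3LYP-D3(BJ)/def2-SVP in the gas phase and a barrier is counted from the separated molecules, unless something else is named. In the calculation, going from the dimethylcarbamoyl member to the fluoro member lowers the barrier in electronic energy above the separated molecules at ωB97M-V/def2-TZVP//B3LYP-D3(BJ)/def2-SVP in the gas phase by 2.1 kcal/mol, from 25.9 kcal/mol to 23.8 kcal/mol.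

Now the transition states. For these, by bond order is meant the Wiberg bond order in the IAO basis, at B3LYP-D3(BJ)/def2-SVP. The new bond at C5, next to the changed carbon, is C4-C5. How long is it at the saddle point, and how far has it come in each member? The same questions go to C6-O3, the new bond at O3. How evenly do the two change? On these points, the two members are about the same in the C4-C5 distance, the C6-O3 distance, the mean share of their change in bond order that the two forming bonds have made and the synchronicity, all at the transition state. As for the position along the path, the transition state is central in both members.

Where does the step end? For the two products, the reaction energy in electronic energy between the separate, relaxed molecules of the two sides at ωB97M-V/def2-TZVP//B3LYP-D3(BJ)/def2-SVP in the gas phase for the fluoro member, -30.5 kcal/mol, is lower than that for the dimethylcarbamoyl member, -29.1 kcal/mol.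

How far does the effect on the barrier hang on the level?

The barrier in electronic energy above the separated molecules at B3LYP-D3(BJ)/def2-SVP in the gas phase for the dimethylcarbamoyl member, 20.3 kcal/mol, is higher than that for the fluoro member, 17.6 kcal/mol.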